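Bonds to make and break in `C[Si](C)(C)O[C:1]1=[CH:2][CH2:7][CH:8]=[C:4](C)[CH2:5]1>>C[Si](C)(C)O[c:1]1[cH:2][cH:7][cH:8][c:4](C)[cH:5]1.[H][H]`: H7-H5 has to form, while H7-C7 and C5-H5 have to break.

As drawn, from left to right, this step is a loss of dihydrogen from a cyclohexa-1,4-diene to an arene.

The reactant is the diene `C[C:4]1=[CH:8][CH2:7][CH:2]=[C:1](O[Si](C)(C)C)[CH2:5]1`, and its labels run round the six-membered ring as C1, C2, C7, C8, C4, C5. C1-C2 and C8-C4 are the two ring double bonds as drawn. C7 and C5 are the two ring methylene carbons, each bonded to two hydrogens, and they stand opposite each other, three bonds apart along either side of the ring. H7 is one of the two hydrogens on C7, and H5 is one of the two on C5. C2 and C8 each bear one hydrogen. C1 bears an oxygen, and that oxygen carries a silicon with three methyl groups. C4 bears a methyl group. Both substituted carbons are double-bond carbons, and C5 is the ring atom joined to both of them. The trimethylsilyloxy group and the methyl group stay as drawn in this step: the changes are all at the ring carbons and the two reacting hydrogens.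

C7-C8, C7-C2, C4-C5 and C5-C1, single as drawn in the diene, gain double-bond character. C8-C4 and C1-C2, double as drawn, give up double-bond character. The products are `C[c:4]1[cH:8][cH:7][cH:2][c:1](O[Si](C)(C)C)[cH:5]1`, with a benzene ring in which C7 and C5 each bear one hydrogen, and dihydrogen, `[H][H]`, made of H7 and H5.

Barriers from the reactant at its lowest located minimum, in electronic energy, in the gas phase, on geometries optimised at B3LYP-D3(BJ)/def2-SVP. This step's barrier reads 53.7 kcal/mol at M06-2X/def2-TZVP and 52.7 kcal/mol at ωB97M-V/def2-TZVP, a move by -1.0 kcal/mol. Of its class 73 steps are computed alike: for them that move has a median of -0.7 kcal/mol, and eight of ten lie between -0.9 kcal/mol and -0.4 kcal/mol: this step lies under the lower end of that span. What to allow for on a next step of this class computed alike: 0.3 kcal/mol around the barrier at M06-2X/def2-TZVP with the class's median added, as in eight of ten or more of these steps. For this step the sum is 53.0 kcal/mol and the barrier at ωB97M-V/def2-TZVP 52.7 kcal/mol: 0.3 kcal/mol apart, within the allowance.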